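`C=C(C)[C:8](=[CH2:1])[NH:7][C:2](=O)O`

Let us draw the ring in which the bonds change: C1, C2, N7 and C8, a ring of four reacting atoms at the saddle point. The starting compound is `C=C(C)[C:8](=[CH2:1])[NH:7][C:2](=O)O`. N7 carries the carboxylic acid carbon C2 and is bonded to C8; C8 bears the methylene C1 through a double bond and, on its other side, the isopropenyl group. The product is `[H]/[N:7]=[C:8](\C(=C)C)[CH2:1][C:2](=O)O`. Reading one drawing against the other, we see what has to happen. N7-C2 breaks. C2-C1 forms, so the acid group ends up on the former methylene carbon. N7-C8 rises to a double bond, and C8-C1 drops to a single bond. N7 keeps its hydrogen throughout, and the isopropenyl group is drawn the same on both sides.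

So the acid group travels from nitrogen to carbon across C8, in the same step. How high is the saddle point for such a shift? And how does that number depend on the level at which we ask?

Before any energy goes on the board we fix our convention: what follows is electronic energy at B3LYP-D3(BJ)/def2-SVP in the gas phase wherever nothing else is named, with each barrier counted from the minimum at the reactant end of the path. The saddle point and the minima on both sides are optimised there, and every other level is a single point on those geometries.

For the step as drawn, we write a 60.8 kcal/mol barrier in electronic energy above the minimum at the reactant end of the path at B3LYP-D3(BJ)/def2-SVP in the gas phase. For the two ends of the path we write down a reaction energy in electronic energy between the minima at the two ends of the path at B3LYP-D3(BJ)/def2-SVP in the gas phase that comes to 8.8 kcal/mol.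

What does the dispersion term contribute? Leaving it out, we obtain a 60.2 kcal/mol barrier in electronic energy above the minimum at the reactant end of the path at B3LYP/def2-SVP//B3LYP-D3(BJ)/def2-SVP in the gas phase. As for the term itself, at B3LYP-D3(BJ)/def2-SVP, in electronic energy, the D3(BJ) dispersion term moves the barrier, counted from the minimum at the reactant end of the path, by 0.6 kcal/mol, which counts as about the same.

Now we change both the functional and the basis set. The next entry on the board is a 60.4 kcal/mol barrier in electronic energy above the minimum at the reactant end of the path at M06-2X/def2-TZVP//B3LYP-D3(BJ)/def2-SVP in the gas phase. Beside it stands a reaction energy in electronic energy between the minima at the two ends of the path at M06-2X/def2-TZVP//B3LYP-D3(BJ)/def2-SVP in the gas phase that comes to 7.0 kcal/mol. For the comparison, set against B3LYP-D3(BJ)/def2-SVP, M06-2X/def2-TZVP//B3LYP-D3(BJ)/def2-SVP moves the barrier, counted from the minimum at the reactant end of the path, by 0.3 kcal/mol, which counts as about the same, both in electronic energy in the gas phase.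

One level remains. Here the calculation returns a 58.1 kcal/mol barrier in electronic energy above the minimum at the reactant end of the path at ωB97M-V/def2-TZVP//B3LYP-D3(BJ)/def2-SVP in the gas phase. With it comes a reaction energy in electronic energy between the minima at the two ends of the path at ωB97M-V/def2-TZVP//B3LYP-D3(BJ)/def2-SVP in the gas phase that comes to 4.8 kcal/mol. And for the barrier, set against B3LYP-D3(BJ)/def2-SVP, ωB97M-V/def2-TZVP//B3LYP-D3(BJ)/def2-SVP lowers the barrier, counted from the minimum at the reactant end of the path, by 2.6 kcal/mol, both in electronic energy in the gas phase.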